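How do I read this step, `c1cc([C@@H:6]2[CH:2]=[CH:5][CH2:1][N:9]=[N:7]2)co1>>c1cc(/[CH:6]=[CH:2]\[CH:5]=[CH2:1])co1.[N:7]#[N:9]`, and how high is its barrier?

Begin with what sits at the reacting atoms, as drawn. C6 carries a furan ring, joined through a furan carbon that is not bonded to the furan oxygen, and one hydrogen; it is also bonded to N7 and to the alkene carbon C2. On the other nitrogen, N9, stands C1, a methylene carbon with two hydrogens, which is also bonded to C5. C2 and C5 each bear one hydrogen and share the ring's carbon-carbon double bond. N7 and N9 bear no hydrogen and share the ring's nitrogen-nitrogen double bond. The reactant, `[CH:5]1=[CH:2][C@@H:6](c2ccoc2)[N:7]=[N:9][CH2:1]1`, is a six-membered ring of these six atoms, with C6 as its one stereocentre.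

As drawn, from left to right, this step is a retro-Diels-Alder loss of dinitrogen from a 3,6-dihydropyridazine to a diene.

Now the bonds. Two bonds break: C6-N7 and C1-N9, the two single bonds that tie the nitrogen pair to carbon. N7 and N9 leave as `[N:7]#[N:9]`, where N9-N7, drawn double in the ring, is a triple bond. In the carbon chain, C6-C2 rises to a double bond, C5-C1 rises to a double bond, and C2-C5 drops to a single bond. The six-membered ring is gone. The product `[CH2:1]=[CH:5]/[CH:2]=[CH:6]\c1ccoc1` is an open diene: C6 now bears the furan ring, one hydrogen and a double bond to C2, drawn cis, and it is no longer a stereocentre; C1 is a terminal methylene group. No bond of the furan ring changes.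

Gas phase, electronic energies, barriers from the reactant at its lowest located minimum; the geometries come from B3LYP-D3(BJ)/def2-SVP. Between M06-2X/def2-TZVP and ωB97M-V/def2-TZVP this step's barrier moves by +1.5 kcal/mol: from 11.4 kcal/mol to 12.9 kcal/mol. Its class, 326 steps computed alike, has a median of +1.1 kcal/mol for that change, with eight of ten from +0.9 kcal/mol to +1.5 kcal/mol: this step lies at the upper edge of that span. The barrier at M06-2X/def2-TZVP with the class's median added came within 0.4 kcal/mol of the barrier at ωB97M-V/def2-TZVP in eight of ten or more of these steps: allow for as much on a next step of the class. This step's own sum, 12.5 kcal/mol, misses its barrier at ωB97M-V/def2-TZVP by 0.4 kcal/mol: within the allowance.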